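`C[SiH:8](C)[CH2:2][C:4](CC#N)=[O:9]`

Si8-O9 has to form and Si8-C2 has to break in `C[SiH:8](C)[CH2:2][C:4](CC#N)=[O:9]>>C[SiH:8](C)[O:9][C:4](CC#N)=[CH2:2]`. As drawn, from left to right, this step is a 1,3-shift of a silyl group from carbon to oxygen. I read the left side now. Si8 carries two methyl groups and one hydrogen, and it is bonded to the methylene carbon C2. C2 is bonded to C4. C4 holds O9 by a double bond and also carries a methylene arm that ends in a cyano group. Now the right side. Si8 is bonded to O9 and keeps its two methyl groups and its hydrogen. C2 is a methylene end. C2-C4 rises to a double bond. C4-O9 drops to a single bond. The arm with the cyano group stays as it was.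

One saddle point joins these two structures. I put my questions plainly. How high is it? Which number do I mean when I say the barrier? From which minimum do I count? Where does the step end?

I fix my terms before any number: unless something else is named, an energy here is an electronic energy at ωB97M-V/def2-TZVP on geometries from B3LYP-D3(BJ)/def2-SVP in the gas phase, and a barrier is counted from the reactant at its lowest located minimum. I start from the bare electronic energy. The calculation gives a 33.6 kcal/mol barrier in electronic energy above the reactant at its lowest located minimum at ωB97M-V/def2-TZVP//B3LYP-D3(BJ)/def2-SVP in the gas phase. That is my reference.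

Now I add the vibrations. Zero-point energy is the vibrational energy that a molecule keeps even in its lowest quantum state. With that term in, I write down a 32.6 kcal/mol barrier in electronic energy with zero-point energy above the reactant at its lowest located minimum at ωB97M-V/def2-TZVP//B3LYP-D3(BJ)/def2-SVP in the gas phase. Going from electronic energy to electronic energy with zero-point energy at B3LYP-D3(BJ)/def2-SVP in the gas phase moves the barrier, counted from the reactant at its lowest located minimum, by 1.0 kcal/mol, which counts as about the same.

Enthalpy is the next kind. I note a 32.3 kcal/mol barrier in enthalpy above the reactant at its lowest located minimum at ωB97M-V/def2-TZVP//B3LYP-D3(BJ)/def2-SVP in the gas phase. Going from electronic energy to enthalpy at B3LYP-D3(BJ)/def2-SVP in the gas phase lowers the barrier, counted from the reactant at its lowest located minimum, by 1.3 kcal/mol.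

Free energy comes after that. The saddle point has a 32.9 kcal/mol barrier in free energy (harmonic, 1 atm) above the reactant at its lowest located minimum at ωB97M-V/def2-TZVP//B3LYP-D3(BJ)/def2-SVP in the gas phase. Going from electronic energy to free energy (harmonic, 1 atm) at B3LYP-D3(BJ)/def2-SVP in the gas phase moves the barrier, counted from the reactant at its lowest located minimum, by 0.7 kcal/mol, which counts as about the same.

I change the treatment of the low modes. The computed value is a 32.9 kcal/mol barrier in free energy (low modes after Grimme, 1 atm) above the reactant at its lowest located minimum at ωB97M-V/def2-TZVP//B3LYP-D3(BJ)/def2-SVP in the gas phase.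

I change the standard state and go back to the harmonic modes. I record a 32.9 kcal/mol barrier in free energy (harmonic, 1 M) above the reactant at its lowest located minimum at ωB97M-V/def2-TZVP//B3LYP-D3(BJ)/def2-SVP in the gas phase. I bring the other treatment back in. Now I record a 32.9 kcal/mol barrier in free energy (low modes after Grimme, 1 M) above the reactant at its lowest located minimum at ωB97M-V/def2-TZVP//B3LYP-D3(BJ)/def2-SVP in the gas phase.

That settles the kinds of energy. I turn to the starting point of the count. The minimum at the reactant end of the path is a starting point of its own. The same saddle point has a 31.2 kcal/mol barrier in electronic energy above the minimum at the reactant end of the path at ωB97M-V/def2-TZVP//B3LYP-D3(BJ)/def2-SVP in the gas phase.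

Last, I ask where the step leads. The step has a -11.3 kcal/mol reaction energy in electronic energy between the minima at the two ends of the path at ωB97M-V/def2-TZVP//B3LYP-D3(BJ)/def2-SVP in the gas phase. It also has a -9.5 kcal/mol reaction energy in electronic energy between the minima at the two ends of the path at B3LYP-D3(BJ)/def2-SVP in the gas phase.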